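Question: in the step `C[Si](C)(C)[C@@:9]1(C)[CH2:4][C:2](=O)[O:7]1>>C[Si](C)(C)[C:9](C)=[O:7].O=[C:2]=[CH2:4]`, which bonds change between which atoms, and what is the computed barrier?

C9 of the reactant `C[C@:9]1([Si](C)(C)C)[CH2:4][C:2](=O)[O:7]1` bears a trimethylsilyl group and a methyl group, and C2 bears a carbonyl oxygen; C4, a methylene, and O7 each link C9 to C2 in a four-membered ring. The step drawn here, read from left to right, is a [2+2] cycloreversion of a beta-lactone to a ketene and a carbonyl compound. The two bonds that break, C4-C9 and O7-C2, are opposite edges of that ring. C4-C2 rises to a double bond, and C9-O7 rises to a double bond. C9, a stereocentre in the reactant, is the carbonyl carbon of `C[C:9](=[O:7])[Si](C)(C)C`, with O7 as its oxygen; this product is an acylsilane, with silicon bonded directly to the carbonyl carbon. C4 and C2 are the two carbons of the ketene `[CH2:4]=[C:2]=O`, C4 as its methylene end and C2 as the carbon that bears oxygen.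

All barriers rest on electronic energies from B3LYP-D3(BJ)/def2-SVP; as its zero a barrier has the reactant at its lowest located minimum; the geometries are those optimised in the gas phase, and a solvent model enters by single-point energies on them. This step's barrier stands at 48.6 kcal/mol in a conductor-like polarizable continuum model of acetonitrile and at 49.0 kcal/mol in the SMD (solvation model based on density) continuum model of acetonitrile, a shift of +0.4 kcal/mol with the change of model. With 167 steps of this class counted, the same change of model shifts the barrier by +0.5 kcal/mol in the median, and by +0.3 kcal/mol to +0.8 kcal/mol in eight of ten; this step belongs to those counted and lies within that span. For a further step that belongs to this class, its barrier in the conductor-like model of acetonitrile plus 0.5 kcal/mol stands for the one in the SMD model of acetonitrile, plus or minus 0.3 kcal/mol, the farthest that the span runs from its median; the margin speaks of the shift alone and leaves open whether either model is right; at 0.3 kcal/mol the margin is over half of the median's 0.5 kcal/mol: the rule says which way the barrier shifts rather than how far. Taking this step as the case, 48.6 kcal/mol plus 0.5 kcal/mol is 49.1 kcal/mol; in the SMD model of acetonitrile the calculation finds 49.0 kcal/mol; the two lie 0.1 kcal/mol apart, inside the margin; with nothing added the gap would be 0.4 kcal/mol.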